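Look at the two reactants as they are drawn before you think about any energy. The hydroxy member is `C[CH2:9][CH:7](C[C:2](O)=[O:5])[OH:1]`, and the amino member is `C[CH2:9][CH:7](C[C:2](N)=[O:5])[OH:1]`. In each, C7 carries the hydroxyl group made of O1 and H1, and it carries the ethyl group through C9. One methylene group separates C7 from the carbonyl carbon C2, whose double-bonded oxygen is O5. What must change? C9-C7 breaks and C2-C9 forms. O1-H1 breaks and O5-H1 forms. The reacting atoms form a ring of six at the transition state. In the products, `C[CH2:9][C:2](O)([OH:5])C[CH:7]=[O:1]` and `C[CH2:9][C:2](N)([OH:5])C[CH:7]=[O:1]`, C7 is an aldehyde carbon and C2 has four single bonds.

Where does the one change sit? It sits directly on C2, an atom that receives a new bond: a hydroxy group in one member, an amino group in the other.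

What would you expect from that alone? The forecaster reasoned that a nitrogen lone pair conjugates with the carbonyl group more strongly than an oxygen lone pair. It reasoned that the amide carbon should therefore be the poorer partner for the incoming ethyl group, and that it should give up more stabilisation on becoming tetrahedral. The forecaster expected the hydroxy member to have the lower barrier, by a clear margin.

Now we need energies, and a convention comes with them: unless something else is named, an energy here is an electronic energy at B3LYP-D3/TZVP in the gas phase, and a barrier is counted from the reactant as the data set optimised it on its own. The energies are the RGD1 data set's own, at B3LYP-D3/TZVP; the set assigned each saddle point to its reaction with a trained classifier and reports no path followed from any of them at a DFT level; bond orders and charges are ours, at B3LYP-D3(BJ)/def2-SVP on the data set's geometries.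

On the two barriers side by side: the blind forecast that the hydroxy member would have the lower barrier does not hold: the barrier in electronic energy at B3LYP-D3/TZVP in the gas phase (above the reactant as the data set optimised it on its own) for the hydroxy member, 79.4 kcal/mol, is higher than that for the amino member, 74.7 kcal/mol. From one member to the other, the calculation gives this difference: the barrier in electronic energy at B3LYP-D3/TZVP in the gas phase (above the reactant as the data set optimised it on its own) of the hydroxy member lies 4.7 kcal/mol above that of the amino member.

Now turn to the saddle points themselves, with one definition in hand: by bond order is meant the Wiberg bond order in the IAO basis, by charge the IAO charge, at B3LYP-D3(BJ)/def2-SVP on the data set's geometries. The varied group stands on C2. The bond to ask about is C2-C9. In the one member, C9-C7 is further along than C2-C9 at the transition state of the hydroxy member, and at the transition state of the hydroxy member, O5-H1 is further along than C2-C9. In the other, at the transition state of the amino member, C7-C9 is further along than C9-C2, and O5-H1 is further along than C9-C2 at the transition state of the amino member. How does the hydrogen stand between its two oxygens? The calculation finds that at the transition state of the hydroxy member, O1-H1 and O5-H1 are about equally far along, and likewise O1-H1 and O5-H1 are about equally far along at the transition state of the amino member. For the position of the saddle point, the transition state is late in both members.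

What about the charges on the two carbons that join? For the carbonyl carbon, the charge on C2 at the transition state of the amino member, 0.43 e, is more negative than that at the transition state of the hydroxy member, 0.51 e. For the migrating carbon, the charge on C9 at the transition state of the hydroxy member, -0.40 e, is more positive than that at the transition state of the amino member, -0.43 e. For the rest, the two members are about the same in the mean share of their change in bond order that the four forming and breaking bonds have made, the charge on C7, the charge on O1, the charge on H1, the charge on O5 and the synchronicity, all at the transition state.

What does the product side give? According to the calculation, the reaction energy in electronic energy at B3LYP-D3/TZVP in the gas phase (between the molecules of the two sides, each as the data set optimised it on its own) for the hydroxy member, 16.8 kcal/mol, is lower than that for the amino member, 19.7 kcal/mol.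

That leaves the size of the gap between the two barriers: the blind forecast of 4.0 kcal/mol for the gap by which the hydroxy member would lie below the other, both barriers taken in electronic energy at B3LYP-D3/TZVP in the gas phase (above the reactant as the data set optimised it on its own), came out 8.7 kcal/mol too large.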